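Notes on a nitrone meeting an alkyne, structures first. One molecule is `CC(C)(C)[N+:5](=[CH2:8])[O-:9]`: C8 is a bare methylene end double-bonded to N5, N5 carries the tert-butyl group and a formal plus charge, and O9 sits on N5 with a formal minus charge. The other is `CO[C:4]#[C:2]C`: a triple bond between C4 and C2, with the methoxy group on C4 and the methyl group on C2. So the two alkyne ends carry different groups, and the nitrone offers one carbon end and one oxygen end.

There are two ways to pair those ends. In the methoxy-bearing carbon at carbon path, C8-C4 forms and O9-C2 forms: `CC(C)(C)[N+:5](=[CH2:8])[O-:9].CO[C:4]#[C:2]C>>CO[C:4]1=[C:2](C)[O:9][N:5](C(C)(C)C)[CH2:8]1`. In the methoxy-bearing carbon at oxygen path, C8-C2 forms and O9-C4 forms: `CC(C)(C)[N+:5](=[CH2:8])[O-:9].CO[C:4]#[C:2]C>>CO[C:4]1=[C:2](C)[CH2:8][N:5](C(C)(C)C)[O:9]1`. Each product has a five-membered ring holding C8, N5, O9, C4 and C2. C8-N5 drops to a single bond, and C4 and C2 end up joined by a double bond. The products differ in one thing: C4 is bonded to C8 in one and to O9 in the other, where C4 then bears two oxygens.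

The forecaster reasoned that the lone pair of the methoxy group would feed the triple bond and push density onto C2, leaving C4 relatively poor in electrons. The forecaster pictured C8 as the electron-poor end of the nitrone and O9 as the electron-rich end. The forecaster expected the filled orbital of the alkyne to meet the empty orbital of the nitrone. The strongest overlap should come from C2 meeting C8 and from O9 going to C4. The other pairing would be an electronic mismatch. The forecaster thought that two oxygens on C4 would be stabilizing. The forecaster judged that the methoxy-bearing carbon at oxygen path would have the lower barrier.

Unless something else is named, an energy here is an electronic energy at ωB97M-V/def2-TZVP on geometries from B3LYP-D3(BJ)/def2-SVP in the gas phase and a barrier is counted from the separated molecules. The blind forecast that the methoxy-bearing carbon at oxygen path would have the lower barrier does not hold: the barrier in electronic energy above the separated molecules at ωB97M-V/def2-TZVP//B3LYP-D3(BJ)/def2-SVP in the gas phase on the methoxy-bearing carbon at oxygen path, 12.8 kcal/mol, and that on the methoxy-bearing carbon at carbon path, 13.0 kcal/mol, are about the same.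

Now the saddle points themselves. Charges are IAO charges and bond orders are Wiberg bond orders in the IAO basis, at B3LYP-D3(BJ)/def2-SVP. Both hold the reacting atoms in a ring of five atoms. On the route that joins C8 to C4, the optimised structure has lengths of 2.09 Å for C8-C4 and 2.29 Å for O9-C2 at the transition state of the methoxy-bearing carbon at carbon path. On the route that joins C8 to C2, the matching structure has lengths of 2.17 Å for C8-C2 and 2.22 Å for O9-C4 at the transition state of the methoxy-bearing carbon at oxygen path. The transition state is early in both paths.

Setting the two barriers side by side, the barrier in electronic energy above the separated molecules at ωB97M-V/def2-TZVP//B3LYP-D3(BJ)/def2-SVP in the gas phase of the methoxy-bearing carbon at carbon path and that of the methoxy-bearing carbon at oxygen path lie 0.2 kcal/mol apart, which counts as about the same. The methoxy-bearing carbon at oxygen path and the methoxy-bearing carbon at carbon path lie too close to name a winner.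

Charges next, beginning at the oxygen end: the charge on O9 at the transition state of the methoxy-bearing carbon at oxygen path, -0.49 e, is more negative than that at the transition state of the methoxy-bearing carbon at carbon path, -0.45 e. For the methylene end, the charge on C8 at the transition state of the methoxy-bearing carbon at oxygen path, -0.18 e, and that at the transition state of the methoxy-bearing carbon at carbon path, -0.19 e, are about the same. The alkyne carbons get their own look. One saddle point has C4 with a charge of 0.07 e at the transition state of the methoxy-bearing carbon at carbon path and C2 with a charge of -0.09 e. The other carries C4 with a charge of 0.17 e at the transition state of the methoxy-bearing carbon at oxygen path and C2 with a charge of -0.17 e.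

Now the two products, `COC1=C(C)ON(C(C)(C)C)C1` and `COC1=C(C)CN(C(C)(C)C)O1`. The reaction energy in electronic energy between the separate, relaxed molecules of the two sides at ωB97M-V/def2-TZVP//B3LYP-D3(BJ)/def2-SVP in the gas phase on the methoxy-bearing carbon at carbon path, -54.2 kcal/mol, is higher than that on the methoxy-bearing carbon at oxygen path, -58.5 kcal/mol.

One more pair of barriers to keep in mind: the barrier in electronic energy above the separated molecules at B3LYP-D3(BJ)/def2-SVP in the gas phase on the methoxy-bearing carbon at oxygen path, 7.6 kcal/mol, and that on the methoxy-bearing carbon at carbon path, 8.2 kcal/mol, are about the same.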